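Student: If a paper quotes a barrier for this ring closure, how far does the number depend on the level that was used?

Tutor: Let us begin with the molecule, `c1coc([C:3](/[CH:4]=[CH:9]\[CH:6]=[CH2:8])=[CH2:1])n1`. It is an open chain of six carbon atoms, C1, C3, C4, C9, C6 and C8, drawn with three double bonds. C3 carries an oxazole ring, joined through the ring carbon that lies between oxygen and nitrogen. C3 also bears the methylene end C1. The other end of the chain, C8, is a methylene carbon as well, and nothing but hydrogen sits on C4, C9 and C6. The middle double bond, C9-C4, is drawn cis, and that puts both arms of the chain on one side of it.

Now the product, `c1coc([C:3]2=[CH:4][CH:9]=[CH:6][CH2:8][CH2:1]2)n1`. C8-C1 forms, and it is the only new bond of the step; nothing breaks. The result is a six-membered carbon ring that still holds the oxazole on C3. The double bonds move along the chain. C8-C6 drops to a single bond, and C9-C4 drops to a single bond, and C3-C1 drops to a single bond. In exchange, C6-C9 rises to a double bond and C4-C3 rises to a double bond. C1 and C8 end as the two saturated ring members, next to each other.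

The saddle point and the minima on both sides were optimised at B3LYP-D3(BJ)/def2-SVP; every other level is a single point on those structures. How high is the barrier at the geometry's own level? What do the other two levels make of it, and of the energy of the step?

A convention comes before any number: energies are given in electronic energy at B3LYP-D3(BJ)/def2-SVP in the gas phase, unless something else is named, and a barrier is counted from the reactant at its lowest located minimum. For the closure of C8-C1 the calculation finds a barrier in electronic energy above the reactant at its lowest located minimum at B3LYP-D3(BJ)/def2-SVP in the gas phase that comes to 23.2 kcal/mol. The step as a whole comes with a reaction energy in electronic energy between the separate, relaxed molecules of the two sides at B3LYP-D3(BJ)/def2-SVP in the gas phase that comes to -23.9 kcal/mol.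

Take next the level that keeps the basis set. Here we get a barrier in electronic energy above the reactant at its lowest located minimum at PBE0-D3(BJ)/def2-SVP//B3LYP-D3(BJ)/def2-SVP in the gas phase that comes to 22.0 kcal/mol. As a shift, set against B3LYP-D3(BJ)/def2-SVP, PBE0-D3(BJ)/def2-SVP//B3LYP-D3(BJ)/def2-SVP lowers the barrier, counted from the reactant at its lowest located minimum, by 1.3 kcal/mol, both in electronic energy in the gas phase. For the step as a whole this level has a reaction energy in electronic energy between the separate, relaxed molecules of the two sides at PBE0-D3(BJ)/def2-SVP//B3LYP-D3(BJ)/def2-SVP in the gas phase that comes to -29.5 kcal/mol.

Then the third level, which differs in basis set too. The single points yield a barrier in electronic energy above the reactant at its lowest located minimum at ωB97X-D/def2-TZVP//B3LYP-D3(BJ)/def2-SVP in the gas phase that comes to 26.7 kcal/mol, and for the whole step a reaction energy in electronic energy between the separate, relaxed molecules of the two sides at ωB97X-D/def2-TZVP//B3LYP-D3(BJ)/def2-SVP in the gas phase that comes to -24.6 kcal/mol. As for the shift, set against B3LYP-D3(BJ)/def2-SVP, ωB97X-D/def2-TZVP//B3LYP-D3(BJ)/def2-SVP raises the barrier, counted from the reactant at its lowest located minimum, by 3.5 kcal/mol, both in electronic energy in the gas phase.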